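`CC(C)(C)O/[CH:8]=[CH:6]/[O:9][CH2:4][C:3]#[CH:2]>>CC(C)(C)O[C@H:8]([CH:2]=[C:3]=[CH2:4])[CH:6]=[O:9]`

`CCOC(=O)/[CH:8]=[CH:6]/[O:9][CH2:4][C:3]#[CH:2]>>CCOC(=O)[C@H:8]([CH:2]=[C:3]=[CH2:4])[CH:6]=[O:9]`

Each of the two reactions drawn here, read from left to right, is a propargyl Claisen-type [3,3]-sigmatropic rearrangement to an allene.

The only change between the two structures is the group on C8: tert-butoxy in the tert-butoxy member, ethoxycarbonyl in the ethoxycarbonyl member. The tert-butoxy group is attached to C8 through its oxygen, the ethoxycarbonyl group through its carbonyl carbon. Everything else in the two drawings is shared. Each reactant is an ether with O9 in the middle. On one side O9 holds C6, which is joined by a double bond to C8. On the other side it holds C4, a methylene carbon joined to C3, and C3 and C2 share a terminal triple bond. In both members C8-C2 forms and O9-C4 breaks. C6-O9 rises to a double bond, C8-C6 drops to a single bond, C4-C3 rises to a double bond, and the C3-C2 triple bond becomes a double bond. Note for later: the changed group sits directly on a reacting atom, C8, one end of the new bond. Each product is an aldehyde, with C6 as the carbonyl carbon and O9 as its oxygen. C8 now holds C6, the changed group, one hydrogen and the allene chain C2, C3, C4, which ends in a methylene at C4.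

No lower barrier is named where the two lie within 1.0 kcal/mol; both media use one set of geometries, optimised in the gas phase; for either member a barrier is the height above the reactant at its lowest located minimum; the numbers compared are electronic energies at B3LYP-D3(BJ)/def2-SVP.

The barriers in the gas phase are 23.1 kcal/mol for the tert-butoxy member and 30.2 kcal/mol for the ethoxycarbonyl member: the tert-butoxy member has the lower barrier, by 7.1 kcal/mol.

In a conductor-like polarizable continuum model of toluene one finds a barrier of 23.1 kcal/mol for the tert-butoxy member and of 30.4 kcal/mol for the ethoxycarbonyl member; between the two lies a gap of 7.3 kcal/mol, the tert-butoxy member being the lower.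

From the gas phase to the conductor-like model of toluene the tert-butoxy member's barrier moves by 0.0 kcal/mol and the ethoxycarbonyl member's by +0.2 kcal/mol; the gap, the ethoxycarbonyl member's barrier less the tert-butoxy member's, goes from +7.1 kcal/mol to +7.3 kcal/mol: a move of 0.2 kcal/mol.

Over 79 counted pairs, made of 54 reactions of this class, by size, the median move is 0.3 kcal/mol for a barrier and 0.2 kcal/mol for a gap, and eight gaps of ten move by 0.3 kcal/mol or less; of the 64 pairs whose gap is called in the gas phase, the order in the conductor-like model of toluene is the same in 64, the reverse in none and too close to call in none; this pair is among those counted.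

When a further pair of the class is taken up, take the gap in the gas phase as the estimate of the gap in the conductor-like model of toluene, usually to within 0.3 kcal/mol; a barrier by itself moves by 0.3 kcal/mol in the median, more than a gap (0.2 kcal/mol) but less than twice as far; the 0.3 kcal/mol comes from the spread of the gaps' moves and says nothing of the error of the continuum model.

Worked on this pair: a move of 0.2 kcal/mol, within the allowance of 0.3 kcal/mol; the pair's order holds: the tert-butoxy member has the lower barrier in the gas phase and in the conductor-like model of toluene.

How often such an estimate holds was counted on some computed cases of the class; for further cases it may hold less often.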